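`C/[CH:1]=[CH:8]\[CH3:7]` carries a methyl group on C1 of its double bond, and the other carbon of that bond, C8, bears the methyl carbon C7 with the hydrogen H7. `C/[CH:5]=[N:4]/O` has a methyl group on C5 and a hydroxy group on N4, the two ends of its carbon-nitrogen double bond. The drawn product is `C[CH:1]([CH:8]=[CH2:7])[CH:5](C)[NH:4]O`: C1 keeps its methyl group, C8 and C7 make up a vinyl group on C1, and N4 carries the hydroxy group and the former H7.

Which bonds change? Two bonds form, C5-C1 and N4-H7, and C7-H7 breaks. C8-C1 drops to a single bond, C7-C8 rises to a double bond, and C5-N4 drops to a single bond. At the saddle point the reacting atoms form a ring of six atoms: C1, C8, C7, H7, N4 and C5.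

Where do the structures come from? The saddle point and the minima on both sides were optimised at B3LYP-D3(BJ)/def2-SVP in the gas phase. B3LYP/def2-SVP and M06-2X/def2-TZVP are single points on those structures. Two questions are open: what does each change of level do to the barrier, and how high is the barrier at each level?

Take the change of level. Here energies are given in electronic energy at B3LYP-D3(BJ)/def2-SVP in the gas phase, unless something else is named, and a barrier is counted from the separated molecules. The calculation starts from B3LYP/def2-SVP, which keeps the basis set of the optimisation. Set against B3LYP-D3(BJ)/def2-SVP, B3LYP/def2-SVP//B3LYP-D3(BJ)/def2-SVP raises the barrier, counted from the separated molecules, by 8.5 kcal/mol, both in electronic energy in the gas phase. The next level is M06-2X/def2-TZVP, with another functional and another basis set. Set against B3LYP-D3(BJ)/def2-SVP, M06-2X/def2-TZVP//B3LYP-D3(BJ)/def2-SVP raises the barrier, counted from the separated molecules, by 5.6 kcal/mol, both in electronic energy in the gas phase.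

Now the barriers themselves, in the same order, beginning with the level of the optimisation. The step has a barrier of 30.3 kcal/mol in electronic energy above the separated molecules at B3LYP-D3(BJ)/def2-SVP in the gas phase. Next in the order comes a barrier of 38.7 kcal/mol in electronic energy above the separated molecules at B3LYP/def2-SVP//B3LYP-D3(BJ)/def2-SVP in the gas phase. The third entry is a barrier of 35.9 kcal/mol in electronic energy above the separated molecules at M06-2X/def2-TZVP//B3LYP-D3(BJ)/def2-SVP in the gas phase.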